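Take `C[C:9](=[O:2])/[CH:7]=[C:6](/[N+](=O)[O-])[CH3:8]>>C/[C:9]([OH:2])=[CH:7]/[C:6]([N+](=O)[O-])=[CH2:8]`: you have to make H8-O2 and break H8-C8, one bond of each kind. As drawn, from left to right, this step is a [1,5] sigmatropic shift of hydrogen from a methyl group, cis to the carbonyl group, to the oxygen of an enone or enal, giving a dienol. What do you have on the left? It is `C[C:9](=[O:2])/[CH:7]=[C:6](\[CH3:8])[N+](=O)[O-]`, an enone: the carbonyl group is C9 and O2, and the alkene is C6 and C7. H8 starts as one of the three hydrogens of the methyl group on C6, whose carbon is C8. What sits at the reacting atoms? C6 carries a nitro group, and C9 a methyl group of its own. Where does H8 end up? On the right stands `[CH2:8]=[C:6](/[CH:7]=[C:9](/C)[OH:2])[N+](=O)[O-]`, the dienol, with the former H8 on O2 as a hydroxyl hydrogen and C8 as a methylene end with two hydrogens. And the bonds between the heavy atoms? C9-O2 drops to a single bond, C7-C9 rises to a double bond, C6-C7 drops to a single bond, and C8-C6 rises to a double bond.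

Energies, geometries and harmonic frequencies alike come from B3LYP-D3(BJ)/def2-SVP, gas phase; in this class one molecule becomes another; each reaction energy is the difference between the reactant and the product, each at its lowest located minimum: what the product side has, less what the reactant side has; each species counts as an ideal gas at 1 atm, 298.15 K. This step's reaction energy: 7.4 kcal/mol in electronic energy, 8.7 kcal/mol in free energy; the correction is +1.3 kcal/mol. +0.7 kcal/mol is the entropy term by itself: with the count of molecules unchanged, translation carries over and rotation nearly so; the remaining +0.6 kcal/mol of the correction comes from zero-point energy and thermal enthalpy. Whatever the class, over 14,077 computed steps in which one molecule becomes another, the largest with 26 non-hydrogen atoms, the corrections centre on a median of 0.0 kcal/mol, with four in five between -1.7 kcal/mol and +2.8 kcal/mol; so a step of no known class is estimated by its electronic reaction energy unchanged, with 2.8 kcal/mol as the margin. In this class by itself 153 steps are counted: a median correction of +1.3 kcal/mol, with four in five from +0.9 kcal/mol to +1.9 kcal/mol; this step's own correction lies inside that range. With the class known, add 1.3 kcal/mol to a further step's electronic reaction energy to get the one in free energy, with a margin of 0.6 kcal/mol, that range's farthest reach from its median; a margin here is on the correction alone, not on the reaction energy's own accuracy. Worked on this step, the rule by the count of molecules keeps 7.4 kcal/mol; computed: 8.7 kcal/mol; 1.3 kcal/mol apart, inside the count's margin of 2.8 kcal/mol. The class's rule on this step: 7.4 kcal/mol plus 1.3 kcal/mol gives 8.7 kcal/mol, which is the computed value to the tenth; of the two the class's rule lands nearer.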